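Look at the groups on the reacting atoms as you read this reaction: `C/[N+:9]([CH2-:4])=[CH:8]/C#N.CC(=O)[C:3](C)=[CH2:2]>>CC(=O)[C@:3]1(C)[CH2:4][N:9](C)[C@@H:8](C#N)[CH2:2]1`. As drawn, from left to right, this step is a 1,3-dipolar cycloaddition of an azomethine ylide to an alkene. What sits on the ylide? Its central atom is N9, a formally positive nitrogen that carries a methyl group. On one side of N9 stands C4, a methylene end with the formal negative charge, joined to N9 by a single bond as drawn. On the other side stands C8, joined to N9 by a double bond; C8 bears one hydrogen and a cyano group. And the alkene? Its double bond runs from C2, a methylene end with two hydrogens, to C3, which carries a methyl group and an acetyl group. Every substituent of the alkene therefore stands on C3.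

Which bonds change? Two new carbon-carbon bonds form. C8-C2 joins the cyano-bearing end of the ylide to the methylene end of the alkene, and C4-C3 joins the methylene end of the ylide to the substituted alkene carbon. C2-C3 drops to a single bond. The carbon-nitrogen double bond of the ylide is a single bond in the product, and the formal charges are gone. What is new in the product? A pyrrolidine ring of five atoms has closed, with the methyl group still on its nitrogen. C3 now bears four carbons, and C3 and C8 are both stereocentres. The transition state of this step has the shape endo, with the carbonyl of the acetyl group s-cis to the C2-C3 double bond.

Both barriers are electronic energies in the gas phase, counted from the complex of the two partners, on geometries from B3LYP-D3(BJ)/def2-SVP. A complex of the two molecules lies 7.6 kcal/mol below them at M06-2X/def2-TZVP, and the saddle point 2.8 kcal/mol below them: counted from the separated molecules the barrier would be negative, so the barriers here count from the complex. Between M06-2X/def2-TZVP and ωB97M-V/def2-TZVP this step's barrier moves by -0.4 kcal/mol: from 4.8 kcal/mol to 4.4 kcal/mol. Of its class 308 steps are computed alike: for them that move has a median of -0.3 kcal/mol, and eight of ten lie between -0.6 kcal/mol and +0.2 kcal/mol: this step lies inside that span. Between M06-2X/def2-TZVP and ωB97M-V/def2-TZVP the class's median move is small, -0.3 kcal/mol: on a next step of this class computed alike it is the allowance that counts: 0.5 kcal/mol around the barrier at M06-2X/def2-TZVP with the median added, as in eight of ten or more of these steps. This step's own sum, 4.5 kcal/mol, misses its barrier at ωB97M-V/def2-TZVP by 0.1 kcal/mol: within the allowance; taken as it is, the barrier at M06-2X/def2-TZVP misses that at ωB97M-V/def2-TZVP by 0.4 kcal/mol; this step is one of the 308 steps counted.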